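`Cl[C:5]1=[C:1](c2ccoc2)[O:10][C:2](=[O:4])[C:9]1=[O:8]>>[O+:4]#[C-:2].Cl[C:5]([C:1](c1ccoc1)=[O:10])=[C:9]=[O:8]`

`CC(C)[C:1]1=[C:5](Cl)[C:9](=[O:8])[C:2](=[O:4])[O:10]1>>CC(C)[C:1]([C:5](Cl)=[C:9]=[O:8])=[O:10].[C-:2]#[O+:4]`

As drawn, from left to right, either reaction is a loss of carbon monoxide from a furan-2,3-dione to an alpha-oxoketene.

The same five-membered ring stands in the 3-furyl member and the isopropyl member, and it carries the same chlorine and the same two carbonyl groups. Going round it, C1 is double-bonded to C5, and C5 holds the chlorine. C9 is a ketone carbon with O8, C2 is an ester carbon with O4, and O10 links C2 back to C1.

Two bonds break, O10-C2 and C2-C9, and no new bond forms between separate atoms. C2 and O4 leave as carbon monoxide, and C2-O4 rises to a triple bond. What stays behind is an open chain. O10-C1 rises to a double bond, which makes C1 a ketone carbon. C5-C1 drops to a single bond, and C9-C5 rises to a double bond. C5, C9 and O8 are now the ketene end, with the chlorine still on C5.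

The one change between the members is the group on C1: a 3-furyl ring in one, an isopropyl group in the other. C1 neither gains nor loses a neighbour, though its bonds to O10 and C5 change order. The group therefore sits on the atom next to O10, one end of a breaking bond, and it stays on C1 in the alpha-oxoketene.

The energies in both media rest on the geometries optimised in the gas phase; the kind of energy and the level stay the same throughout: electronic energy, at B3LYP-D3(BJ)/def2-SVP; both members' barriers are counted from the reactant at its lowest located minimum; gaps of 1.0 kcal/mol or less are left uncalled.

The 3-furyl member comes to a barrier of 35.5 kcal/mol in the gas phase, the isopropyl member to one of 30.7 kcal/mol, a gap of 4.8 kcal/mol with the isopropyl member as the lower.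

In a conductor-like polarizable continuum model of acetonitrile the barrier is 39.1 kcal/mol for the 3-furyl member and 34.2 kcal/mol for the isopropyl member; the gap is 4.9 kcal/mol, and the lower barrier is the isopropyl member's.

Set against the gas phase, the conductor-like model of acetonitrile moves the 3-furyl member's barrier by +3.6 kcal/mol and the isopropyl member's by +3.5 kcal/mol; with its sign, as the isopropyl member's barrier less the 3-furyl member's, the gap reads -4.8 kcal/mol and then -4.9 kcal/mol: a move of 0.1 kcal/mol.

Across 345 counted pairs of 238 reactions in this class, a gap moves by 0.4 kcal/mol in the median where a barrier moves by 3.0 kcal/mol (sizes alone), and by 0.9 kcal/mol or less in eight pairs of ten; counted over the 196 pairs whose gap is called in the gas phase: the same order in the conductor-like model of acetonitrile in 183, the other order in none, too close to call in 13; the count holds this pair too.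

Should a further pair of this class come up, the estimate of the gap in the conductor-like model of acetonitrile is the gap in the gas phase, to within 0.9 kcal/mol in eight cases of ten; a barrier by itself moves by 3.0 kcal/mol in the median, at least twice as far as a gap (0.4 kcal/mol); the 0.9 kcal/mol comes from the spread of the gaps' moves and holds nothing of the error of the continuum model.

This pair's own move of the gap, 0.1 kcal/mol, lies within the 0.9 kcal/mol of eight in ten; the isopropyl member has the lower barrier in the gas phase and in the conductor-like model of acetonitrile alike: the order holds.

How often such an estimate holds was counted on some computed cases of the class; for further cases it may hold less often.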